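`Brc1ccc([S@:9]([S:7][CH3:6])=[O:2])cc1>>[CH2:6]=[S:7].Brc1ccc([S:9][OH:2])cc1`

`C1COC([S@:9]([S:7][CH3:6])=[O:2])O1>>[CH2:6]=[S:7].C1COC([S:9][OH:2])O1`

Each of the two reactions drawn here, read from left to right, is a syn elimination of a thiosulfinate over five centres, giving a thiocarbonyl compound and a sulfenic acid.

The single change between the two structures is the group on S9: a bromine-bearing benzene ring in the 4-bromophenyl member, an oxygen-containing ring in the 1,3-dioxolan-2-yl member. The 4-bromophenyl group carries its bromine on the ring carbon opposite the point of attachment. The 1,3-dioxolan-2-yl group is a five-membered ring of three carbons and two oxygens, attached through the carbon between the two oxygens. Each starting molecule is a thiosulfinate with a methyl group on one sulfur, S7. That methyl carbon is C6, and H6 is one of its hydrogens. S7 is joined to the second sulfur, S9, which bears O2 and the changed group. The changed group is thus bonded directly to S9, an atom that loses a bond in the reaction. The bond changes are the same in both members. H6 passes from C6 to O2: H6-C6 breaks and H6-O2 forms. S7-S9 breaks, C6-S7 rises to a double bond, and S9-O2 drops to a single bond. One product is the same in both members: the thiocarbonyl compound made of C6 and S7 with its two remaining hydrogens. The other is the sulfenic acid, in which S9 keeps the changed group and is bonded to O2, and O2 now carries the former H6.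

A barrier means, for both members, the height above the reactant at its lowest located minimum; the energies in both media rest on the geometries optimised in the gas phase; two barriers that lie 1.0 kcal/mol or less apart count as too close to call; electronic energy and the level B3LYP-D3(BJ)/def2-SVP apply to every barrier here.

In the gas phase the barrier is 18.3 kcal/mol for the 4-bromophenyl member and 19.4 kcal/mol for the 1,3-dioxolan-2-yl member: the 4-bromophenyl member has the lower barrier, by 1.1 kcal/mol.

The 4-bromophenyl member's barrier stands at 18.7 kcal/mol and the 1,3-dioxolan-2-yl member's at 19.5 kcal/mol in a conductor-like polarizable continuum model of toluene: the two lie 0.8 kcal/mol apart, too close to call.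

From the gas phase to the conductor-like model of toluene the 4-bromophenyl member's barrier moves by +0.4 kcal/mol and the 1,3-dioxolan-2-yl member's by +0.1 kcal/mol; the gap between the two, counted as the 1,3-dioxolan-2-yl member's barrier less the 4-bromophenyl member's, changes from +1.1 kcal/mol to +0.8 kcal/mol, by 0.3 kcal/mol.

Taking the counted pairs of the class together, 64 pairs of 51 reactions, by size, the median move is 0.5 kcal/mol for a barrier and 0.2 kcal/mol for a gap, and eight gaps of ten move by 0.4 kcal/mol or less; of the 32 pairs whose gap is called in the gas phase, the order in the conductor-like model of toluene is the same in 28, the reverse in none and too close to call in 4; this pair is one of those counted.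

Where a further pair of the class comes in, carry the gap over from the gas phase to the conductor-like model of toluene unchanged and allow 0.4 kcal/mol, which covers eight cases of ten; the barriers themselves move at least twice as far: 0.5 kcal/mol in the median against 0.2 kcal/mol; none of these numbers says how accurate the continuum model is.

With 0.3 kcal/mol, the move of this pair's gap lies within the allowance of 0.4 kcal/mol; the pair's order, called in the gas phase, comes too close to call in the conductor-like model of toluene.

How often such an estimate holds was counted on some computed cases of the class; for further cases it may hold less often.

The def2-SVP basis is too small for the bonds of oxidised sulfur. On the same geometries the more reliable ωB97M-V/def2-TZVP gives gas-phase barriers of 29.9 kcal/mol for the 4-bromophenyl member and 30.2 kcal/mol for the 1,3-dioxolan-2-yl member.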